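How do I read these two reactions side by side, beginning with the bonds that form or break?

Begin with the bonds of `C/[CH:8]=N/O.O=[C:12]=[NH:11]>>C/[C:8](=N/O)[NH:11][CH:12]=O`, the first reaction. A good habit is to put your finger on each labelled atom and ask what it is bonded to on the left and on the right. On the left stands an oxime. Its carbon C8 carries a methyl group and the hydrogen H8, and a double bond joins C8 to a nitrogen that bears a hydroxyl group. Its partner is `[NH:11]=[C:12]=O`. There the carbon C12 stands between an oxygen and the nitrogen N11, with a double bond on each side, and N11 carries a hydrogen of its own.

Now do the finger test on C8. On the left it is bonded to a methyl carbon, to H8 and to the oxime nitrogen. On the right it is bonded to that methyl carbon, to N11 and to the oxime nitrogen. One partner has been exchanged, and that gives you the changes. C8-H8 breaks. The hydrogen H8 goes over to the partner, where C12-H8 forms. N11-C8 forms, and this bond links the oxime to its partner. N11-C12 drops to a single bond. The four atoms C8, H8, C12 and N11 are the reacting atoms, and in the transition state they form a ring of four atoms.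

Read the product, `C/[C:8](=N/O)[NH:11][CH:12]=O`, in the same way. The carbon-nitrogen double bond of the oxime is there on both sides, with its hydroxyl group. N11 now stands between C8 and C12 and has its own hydrogen. C12 carries the former H8 and its double bond to oxygen, which makes it the carbon of a formyl group.

Then comes `N[O:7][CH3:10].C[C:6](C)=[NH:9]>>C[C:6](C)([NH:9][CH3:10])[O:7]N`, the second reaction. The molecule `[CH3:10][O:7]N` has an oxygen, O7, that links the methyl carbon C10 to an amino group. Its partner, `C[C:6](C)=[NH:9]`, is an imine: the carbon C6 carries two methyl groups and a double bond to N9, and N9 carries one hydrogen.

Try the finger test on O7. On the left it is bonded to C10 and to the amino nitrogen. On the right it is bonded to C6 and to the amino nitrogen. Here too one partner has been exchanged. C10-O7 breaks. The methyl group goes over to the imine nitrogen, where C10-N9 forms. O7-C6 forms, and C6-N9 drops to a single bond. The reacting atoms C10, O7, C6 and N9 form a ring of four atoms in the transition state.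

In the product, `[CH3:10][NH:9][C:6](C)(C)[O:7]N`, C6 bears its two methyl groups, N9 and O7. N9 has its hydrogen and the methyl group from C10. O7 joins C6 to the amino group.

Now lay the drawings next to each other. In each reaction two bonds form, one bond breaks and one carbon-nitrogen double bond becomes a single bond. The two ends of the broken bond go to the two ends of that double bond, and the nitrogen of the double bond ends up bonded to a carbon of the other molecule.

The drawings also part ways. With the oxime, the carbon of the opening double bond, C12, takes up the hydrogen H8. With the imine, the carbon of the opening double bond, C6, takes up the oxygen O7. The product of the first reaction holds a carbon-nitrogen double bond and a carbon-oxygen double bond, and the product of the second reaction holds neither. Much else differs as well, from the groups on the carbons to the amino group in the second reaction's starting molecule.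

Look at what travels between the molecules in each drawing: in the first reaction a hydrogen is among the atoms whose bonds form or break, in the second reaction none is; both start from two molecules and end as one; the two are paired because their electronic barriers lie within 5.0 kcal/mol, their heavy atoms within three, they share no molecule and are not of one class.

All barriers here stand at ωB97M-V/def2-TZVP on geometries from B3LYP-D3(BJ)/def2-SVP in the gas phase; each barrier is counted from the separated molecules.

A frequency calculation at B3LYP-D3(BJ)/def2-SVP gives the zero-point and thermal terms; the temperature is 298.15 K.

From electronic energy to free energy, the first reaction's barrier in kcal/mol reads 75.0 (electronic energy), 74.5 (zero-point energy added), 73.8 (enthalpy), 85.4 (free energy, harmonic, 1 atm), 83.7 (free energy, low modes after Grimme, 1 M).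

The second reaction's barrier in kcal/mol: electronic energy 73.2; with zero-point energy 72.7; enthalpy 72.2; free energy (harmonic, 1 atm) 84.9; free energy (low modes after Grimme, 1 M) 83.1.

From 1 atm to 1 M both free-energy barriers fall by 1.9 kcal/mol at 298.15 K (RT ln 24.46): in each reaction two molecules become one saddle point.

The low modes' treatment after Grimme moves the first reaction's barrier by about +0.2 and the second's by about +0.2 kcal/mol in the last step, apart from the standard state.

In electronic energy the first reaction's barrier is the higher by 1.8 kcal/mol; in free energy (low modes after Grimme, 1 M) the two lie within 1.0 kcal/mol of each other: the gap has closed to within that mark.

Zero-point energy gives 0.0, the step to enthalpy -0.2, the step to free energy -1.1 and the last step +0.1 kcal/mol to the first reaction's barrier less the second's: in sum -1.2 kcal/mol, from +1.8 kcal/mol in electronic energy to +0.6 kcal/mol in free energy (low modes after Grimme, 1 M); a plus raises the first reaction's barrier against the second's.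

Of the four steps the step to free energy moves the gap most; in 42 of every 100 pairs of this kind (a hydrogen at the changing bonds in one reaction alone; both from two molecules to one) chosen as this one is, computed alike, in which one step leads at all, the same step leads.

From enthalpy to free energy (harmonic, 1 atm) the second reaction's barrier shifts by +12.7 and the first reaction's by +11.6 kcal/mol; 1.1 kcal/mol lies between the two steps, and the higher one is the second reaction's.

The first reaction's step from enthalpy to free energy (harmonic, 1 atm), +11.6 kcal/mol, by its parts: +10.6 from translation, +4.3 from rotation, -3.3 kcal/mol from vibrations.

Of the second reaction's step of +12.7 kcal/mol from enthalpy to free energy (harmonic, 1 atm), translation gives +10.6, rotation +5.5, the vibrations -3.4 kcal/mol.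

The gap between the two steps comes from the motion of whole molecules (translation and rotation), 1.2 kcal/mol; 0.1 kcal/mol of it is taken back by the vibrations; in 82 of 100 pairs of this kind in which this step leads the larger of the two differences comes from the motion of whole molecules.

In 67 of 100 pairs of this kind the zero-point step is the lower where a hydrogen is among the atoms whose bonds form or break; in this pair the two zero-point steps are about the same; here every pair of the kind is counted, whichever step leads, and only the two zero-point steps are compared.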